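Looking at `C/[CH:7]=[N+:4](/C)[O-:9].C/[N:8]=[CH:5]/CC(F)F>>C[C@H:7]1[N:4](C)[O:9][N:8](C)[C@H:5]1CC(F)F`, what does it take to make C7-C5 and O9-N8, and what becomes of the double bonds?

As drawn, from left to right, this step is a 1,3-dipolar cycloaddition of a nitrone to an imine. This way round is one of two ways in which these two partners could add; calculation alone does not settle which way such partners take in an experiment.

Start with the two bonds that form: C7-C5 joins the two carbon ends, and O9-N8 joins the oxygen of the nitrone to the nitrogen of the imine. No bond breaks. C7-N4 drops to a single bond, and C5-N8 drops to a single bond.

Now the molecules. The nitrone has a chain of three atoms, C7, N4 and O9. C7 carries a methyl group and one hydrogen, N4 carries a methyl group and the formal positive charge, and O9 carries the formal negative charge and has no other neighbour. The imine has C5 doubly bonded to N8. N8 carries a methyl group. C5 carries one hydrogen and a methylene group, and that methylene leads on to a carbon with two fluorine atoms. The product is a five-membered ring with no formal charges, in which O9 stands between N4 and N8. C7 and C5 are drawn there as stereocentres.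

A barrier is counted from the separated molecules; all barriers rest on electronic energies from B3LYP-D3(BJ)/def2-SVP; the geometries are those optimised in the gas phase, and a solvent model enters by single-point energies on them. In a conductor-like polarizable continuum model of acetonitrile this step's barrier is 24.4 kcal/mol; in the SMD (solvation model based on density) continuum model of acetonitrile it is 23.8 kcal/mol, and the shift is -0.6 kcal/mol. Looking at all 65 counted steps of this class, the shift of the barrier has -1.1 kcal/mol as its median and -1.7 kcal/mol to -0.6 kcal/mol as the span of eight in ten; this step is not one of the counted; it lies at the upper edge of that span; most steps with a note of their own were left out of such counts, and so was this one. For a further step that belongs to this class, the barrier in the conductor-like model of acetonitrile less 1.1 kcal/mol serves as the estimate of the one in the SMD model of acetonitrile, in most cases within 0.6 kcal/mol, the farthest that the span runs from its median; the margin is as wide as the shift scatters in the class and says nothing of a model's accuracy; more than half of the median shift is margin here (0.6 kcal/mol of 1.1 kcal/mol): the direction carries to a further step, the size much less so. Carried out on this step, the rule gives 24.4 kcal/mol less 1.1 kcal/mol, that is 23.3 kcal/mol, while the SMD model of acetonitrile gives 23.8 kcal/mol; the two lie 0.5 kcal/mol apart, inside the margin; with nothing taken off the gap would be 0.6 kcal/mol.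

How often such an estimate holds was counted on some computed cases of the class; for further cases it may hold less often.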